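A forecaster working blind had the drawn structures, the bonds that change, the level of theory, the medium and the question asked; it had no number of the calculation. The step as drawn is `[CH2:8]=[O+:9][O-:5].c1cc([CH:2]=[CH2:1])ccn1>>c1cc([C@H:2]2[O:5][O:9][CH2:8][CH2:1]2)ccn1`. The step drawn here, read from left to right, is a 1,3-dipolar cycloaddition of a carbonyl oxide to an alkene. Partner A is `[CH2:8]=[O+:9][O-:5]`, which bears O5, C8 and O9, and partner B is `[CH2:1]=[CH:2]c1ccncc1`, which bears C1 and C2.

In partner A the three heavy atoms form a chain: C8 is a methylene end doubly bonded to O9, which bears the formal positive charge, and O9 is singly bonded to the terminal O5, which bears the formal negative charge. In partner B a vinyl group stands on a pyridine ring, opposite the ring nitrogen; C2 is the vinyl carbon joined to the ring and C1 is the methylene end. Two bonds form, C8-C1 and O5-C2. C8-O9 drops to a single bond, and C1-C2 drops to a single bond. The product carries a five-membered ring with two neighbouring oxygen atoms, and the pyridine ring remains on it as a substituent. Read atom by atom, that new ring runs C2, O5, O9, C8, C1 and back to C2.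

The forecaster reasoned that O5 was nucleophilic and C8 electrophilic. It reasoned that the pyridine ring polarized the alkene and left C1 electron-rich, which is probably mistaken, as this ring withdraws electrons and should leave C1 electron-poor. The forecaster argued that positive character developing at C2 would be stabilized by the ring, which is probably mistaken too, as this ring is better suited to stabilizing negative character there. The forecaster concluded that C8 should attack C1 while O5 should attack C2. The forecaster judged carbonyl oxides to be very reactive dipoles and expected a low barrier for their addition to alkenes. It expected this alkene to lower that barrier further. The forecaster expected C8-C1 to be the shorter forming distance at the transition state because it pictured good overlap between C8 and C1. It expected O5-C2 to be long and lagging because it thought the benzylic carbon stabilized and oxygen-carbon bond formation late in such additions. The forecaster reasoned that a strongly exothermic step with a low barrier should have an early transition state. It expected both forming bonds to be still far from their final lengths there.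

For the energies of what follows, unless something else is named, an energy here is an electronic energy at ωB97M-V/def2-TZVP on geometries from B3LYP-D3(BJ)/def2-SVP in the gas phase, and a barrier is counted from the separated molecules. The step as a whole comes out with a reaction energy in electronic energy between the separate, relaxed molecules of the two sides at ωB97M-V/def2-TZVP//B3LYP-D3(BJ)/def2-SVP in the gas phase that comes to -70.4 kcal/mol. Starting from the complex of the two partners, the calculation has a barrier in electronic energy above the complex of the two partners at ωB97M-V/def2-TZVP//B3LYP-D3(BJ)/def2-SVP in the gas phase that comes to 1.9 kcal/mol. The second count, from the separated molecules, is a barrier in electronic energy above the separated molecules at ωB97M-V/def2-TZVP//B3LYP-D3(BJ)/def2-SVP in the gas phase that comes to -4.5 kcal/mol. The blind forecast of 5.0 kcal/mol for the barrier in electronic energy above the separated molecules at ωB97M-V/def2-TZVP//B3LYP-D3(BJ)/def2-SVP in the gas phase was 9.5 kcal/mol too high. Counted from the separated molecules this barrier is negative: the two first bind to a complex 6.4 kcal/mol below them, and the saddle point still lies below where they started.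

Geometry is the next question. The optimised saddle point has the exo shape and a single imaginary frequency of 140i cm-1. C8-C1 makes up 77% of the stretching of the two forming bonds in the imaginary mode, and O5-C2 makes up 23% of the stretching of the two forming bonds in the imaginary mode. The carbon-carbon contact in this structure appears as C8-C1 measuring 2.48 Å at the transition state. The forecast of 2.20 Å for C8-C1 was 0.28 Å too short. The path finishes with C8-C1 measuring 1.54 Å at the product end of the path. The carbon-oxygen contact appears as O5-C2 measuring 2.53 Å at the transition state. The forecast of 2.50 Å for O5-C2 was 0.03 Å too short, which counts as a hit. The product side then has O5-C2 measuring 1.43 Å at the product end of the path.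

Pulling each partner into its new shape has a price. The electronic distortion energy of partner B at B3LYP-D3(BJ)/def2-SVP in the gas phase, 1.0 kcal/mol, is smaller than that of partner A, 2.3 kcal/mol. Set against these costs is an electronic interaction energy of -10.5 kcal/mol between the two distorted partners at the transition state at B3LYP-D3(BJ)/def2-SVP in the gas phase.

The electrons come next. The bond orders are of Wiberg's kind, in the IAO basis and the charges are IAO charges, at B3LYP-D3(BJ)/def2-SVP. The forming bonds carry a bond order of 0.19 for C8-C1 at the transition state and a bond order of 0.13 for O5-C2. The two drawn double bonds carry a bond order of 1.46 for C8-O9 and a bond order of 1.72 for C1-C2. C8-C1 stands at 18% of its change in bond order, and O5-C2 stands at 13% of its change in bond order. The two forming bonds have made 15% of their change in bond order on average, with a synchronicity of 0.82 at the transition state. The blind forecast that the transition state would be early holds: the transition state is early.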